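Let us start with what stands on the board. The reactant is `CO[CH2:3][C@@H:2](C)[CH:1]=O`. C2 is the centre of the chain: it bears a methyl group, the aldehyde carbon C1, and the methylene carbon C3. C3 in turn holds a methoxy oxygen and the hydrogen H3 that we are watching. C1 is doubly bonded to its oxygen and has one hydrogen of its own.

On the right of the arrow we have two molecules, `CO/[CH:3]=[CH:2]\C` and `O=[CH2:1]`. Reading across, C2-C1 breaks, and the aldehyde carbon leaves as a fragment. C3-H3 breaks as well, and C1-H3 forms, which gives that fragment its second hydrogen. What remains of the chain is an enol ether: C3-C2 rises to a double bond, with the methoxy group on C3 and the methyl group on C2.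

At the saddle point the reacting atoms C1, C2, C3 and H3 form a ring of four atoms. The saddle point and the minima on either side of it were optimised at B3LYP-D3(BJ)/def2-SVP, and the other levels are single points on those geometries.

Now the open questions. How high is the barrier for this fragmentation? What does the number become when the level changes? What does the dispersion term contribute?

We need a convention for the energies: what follows is electronic energy at B3LYP-D3(BJ)/def2-SVP in the gas phase wherever nothing else is named, with each barrier counted from the minimum at the reactant end of the path.

For the climb out of the reactant minimum we obtain a 68.2 kcal/mol barrier in electronic energy above the minimum at the reactant end of the path at B3LYP-D3(BJ)/def2-SVP in the gas phase. Across the whole step the same geometries yield a 25.6 kcal/mol reaction energy in electronic energy between the minima at the two ends of the path at B3LYP-D3(BJ)/def2-SVP in the gas phase.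

Next we move on to the second level on our list. The single points then give a 68.6 kcal/mol barrier in electronic energy above the minimum at the reactant end of the path at B3LYP/def2-SVP//B3LYP-D3(BJ)/def2-SVP in the gas phase. The two ends of the path are separated by a 25.4 kcal/mol reaction energy in electronic energy between the minima at the two ends of the path at B3LYP/def2-SVP//B3LYP-D3(BJ)/def2-SVP in the gas phase. On our third question, at B3LYP-D3(BJ)/def2-SVP, in electronic energy, the D3(BJ) dispersion term moves the barrier, counted from the minimum at the reactant end of the path, by 0.4 kcal/mol, which counts as about the same.

Then we turn to the last level on our list. Here the calculation finds a 70.5 kcal/mol barrier in electronic energy above the minimum at the reactant end of the path at ωB97M-V/def2-TZVP//B3LYP-D3(BJ)/def2-SVP in the gas phase. For the step as a whole we have a 26.7 kcal/mol reaction energy in electronic energy between the minima at the two ends of the path at ωB97M-V/def2-TZVP//B3LYP-D3(BJ)/def2-SVP in the gas phase. Set against the geometry's own level, in electronic energy in the gas phase, the change from B3LYP-D3(BJ)/def2-SVP to ωB97M-V/def2-TZVP//B3LYP-D3(BJ)/def2-SVP raises the barrier, counted from the minimum at the reactant end of the path, by 2.3 kcal/mol.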